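We put the reaction on the board as drawn, `C[C@H:8]1[C:6](=O)[CH:4]=[C:2]1[N+](=O)[O-]>>C/[CH:8]=[C:2](/[N+](=O)[O-])[CH:4]=[C:6]=O`, and begin with the bonds. C6-C8 breaks. C6-C4 rises to a double bond, C2-C8 rises to a double bond, and C4-C2 drops to a single bond. The molecule on the left holds a four-membered ring. In it, C2 carries the nitro group, C6 the carbonyl oxygen and C8 the methyl group. On the right the ring is gone: C6 is double-bonded to both C4 and its oxygen, and the nitro group stays on C2.

The step drawn here, read from left to right, is an electrocyclic ring opening of a cyclobutenone to a vinylketene.

This step has one saddle point, and we want its height. How high is it? From which zero do we count it? What happens to the number when the structures stay and the level of the energy changes?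

We fix the convention now: unless something else is named, an energy here is an electronic energy at ωB97M-V/def2-TZVP on geometries from B3LYP-D3(BJ)/def2-SVP in the gas phase and a barrier is counted from the reactant at its lowest located minimum. For this step, the calculation finds a 28.9 kcal/mol barrier at ωB97M-V/def2-TZVP//B3LYP-D3(BJ)/def2-SVP in the gas phase, in electronic energy, above the reactant at its lowest located minimum.

The reactant here is a single molecule. The minimum at the reactant end of the path is a starting point of its own, and we mark it on the board. From that minimum, the computed count comes to a 28.9 kcal/mol barrier at ωB97M-V/def2-TZVP//B3LYP-D3(BJ)/def2-SVP in the gas phase, in electronic energy, above the minimum at the reactant end of the path.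

Now we leave the structures alone and turn to the level. One set of structures, the saddle point and the minima on both sides as optimised at B3LYP-D3(BJ)/def2-SVP, gives a barrier in electronic energy above the reactant at its lowest located minimum in the gas phase of 25.4 kcal/mol at B3LYP-D3(BJ)/def2-SVP, 26.0 kcal/mol at B3LYP/6-31G(d), 24.2 kcal/mol at B3LYP-D3(BJ)/def2-TZVP, 29.7 kcal/mol at ωB97X-D/6-311+G(d,p) and 28.9 kcal/mol at ωB97M-V/def2-TZVP.

We can read these values one at a time against the level that produced the geometries. From B3LYP-D3(BJ)/def2-SVP to B3LYP/6-31G(d)//B3LYP-D3(BJ)/def2-SVP the barrier, counted from the reactant at its lowest located minimum, moves by 0.6 kcal/mol: the two values count as about the same; both barriers are in electronic energy in the gas phase. Next on the board, from B3LYP-D3(BJ)/def2-SVP to B3LYP-D3(BJ)/def2-TZVP//B3LYP-D3(BJ)/def2-SVP the barrier, counted from the reactant at its lowest located minimum, falls by 1.2 kcal/mol; both barriers are in electronic energy in the gas phase. Then, from B3LYP-D3(BJ)/def2-SVP to ωB97X-D/6-311+G(d,p)//B3LYP-D3(BJ)/def2-SVP the barrier, counted from the reactant at its lowest located minimum, rises by 4.3 kcal/mol; both barriers are in electronic energy in the gas phase.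

Where does the step lead? We close with the two ends of the path. The step has a -11.4 kcal/mol reaction energy at B3LYP-D3(BJ)/def2-SVP in the gas phase, in electronic energy, between the minima at the two ends of the path. The same step has a -7.7 kcal/mol reaction energy at ωB97M-V/def2-TZVP//B3LYP-D3(BJ)/def2-SVP in the gas phase, in electronic energy, between the minima at the two ends of the path.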